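`[CH2:3]=[N+:9]=[N-:6].CN(C)C(=O)[CH:4]=[C:2](C)C`

Let us start with what you can read off the drawing, one partner at a time. In the alkene, C2 carries two methyl groups and C4 carries one hydrogen and the dimethylamide group, so the two ends of the double bond C2-C4 are substituted differently. The carbonyl carbon of that group is bonded directly to C4, and its nitrogen bears two methyl groups. In the diazo compound, C3 is a methylene end with two hydrogens, bonded to N9, which bears the formal positive charge, and N6, the terminal atom of the chain, bears the formal negative charge. Here is the whole step as drawn, with labels on the reacting atoms: `[CH2:3]=[N+:9]=[N-:6].CN(C)C(=O)[CH:4]=[C:2](C)C>>CN(C)C(=O)[C@H:4]1[N:6]=[N:9][CH2:3][C:2]1(C)C`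

The step drawn here, read from left to right, is a 1,3-dipolar cycloaddition of a diazo compound to an alkene.

Now read the bonds off the two sides. Two bonds form: C3-C2 joins the methylene end to the carbon with the two methyl groups, and N6-C4 joins the terminal nitrogen to the carbon with the dimethylamide group. C2-C4 drops to a single bond, and C3-N9 drops to a single bond. The product as drawn holds a ring of five atoms. In that ring C2 stands between C3 and C4 and keeps both methyl groups, while C4 stands between C2 and N6 and keeps the dimethylamide group. N6 and N9 are neighbours in it, drawn with a double bond between them.

Two things are open for you now: where on the path the transition state lies, and how high it stands. To follow them you need the ground rules of the calculation. Throughout, the level is B3LYP-D3(BJ)/def2-SVP in the gas phase, the energies are given in electronic energy and a barrier is counted from the complex of the two partners, unless something else is named. For the bonds, the bond orders are of Wiberg's kind, in the IAO basis and the charges are IAO charges.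

Keep your eyes on the pairs C3-C2 and N6-C4 as you walk from the reactant end. Once 24% of the stretch of the path in which the bonds change lies behind, the electronic energy at B3LYP-D3(BJ)/def2-SVP in the gas phase has come to 18.0 kcal/mol above the complex of the two partners; C3-C2 measures 2.25 Å (bond order 0.26), N6-C4 measures 2.55 Å (0.14).

Where does the transition state lie? The transition state is reached at 33% of the stretch of the path in which the bonds change. Is that early or late? Judged by how far the bond changes have come at the transition state, 33% on average (under 40% early, over 60% late), the transition state is early; the per cent of the stretch says where it lies on the way, which is another measure. How high is the barrier there? The calculation gives a 19.2 kcal/mol barrier at B3LYP-D3(BJ)/def2-SVP in the gas phase, in electronic energy, above the complex of the two partners. Beside it stands a 20.4 kcal/mol barrier at ωB97M-V/def2-TZVP//B3LYP-D3(BJ)/def2-SVP in the gas phase, in electronic energy, above the complex of the two partners. At that transition state the reacting atoms form a ring of five atoms, and the carbonyl group on C4 is s-cis, its oxygen on the same side of its bond to C4 as the double bond C2-C4. The path has a single stage.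

Now look again at C3-C2 and N6-C4. Once 100% of the stretch of the path in which the bonds change lies behind, the electronic energy at B3LYP-D3(BJ)/def2-SVP in the gas phase has come to 15.1 kcal/mol below the complex of the two partners; C3-C2 measures 1.55 Å (bond order 0.96), N6-C4 measures 1.64 Å (0.87).

The path goes on beyond the point at 100% of that stretch: the energy there is still 5.7 kcal/mol above the minimum at the product end of the path. The step as drawn comes out with a -20.8 kcal/mol reaction energy at B3LYP-D3(BJ)/def2-SVP in the gas phase, in electronic energy, between the minima at the two ends of the path. With the geometries unchanged, a better level, ωB97M-V/def2-TZVP, gives this step a reaction energy of -28.9 kcal/mol.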